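Take the structures as drawn: `C[C:9]([CH3:8])=[C:10](C)[N-:1][N+:3]#[C:7]c1ccc(Cl)cc1>>C[C:9](=[CH2:8])/[C:10](C)=[N:1]\[N:3]=[CH:7]\c1ccc(Cl)cc1`. On the left, C7 carries a chlorophenyl ring and is tied to N3 by a triple bond. N3 bears the positive charge and N1 the negative one. N1 is bonded to C10, which holds a methyl group and a double bond to C9. C9 holds two methyl groups, and one of them is C8, the carbon that carries H8.

Set the two sides next to each other. The H8-C8 bond breaks and the H8-C7 bond forms. C8-C9 rises to a double bond, C10-N1 rises to a double bond, and C9-C10 drops to a single bond. The triple N3-C7 bond is drawn double on the right.

The step drawn here, read from left to right, is a [1,6] shift of hydrogen from a methyl group, cis to the dipole on the far carbon of the vinyl group, to the nitrile carbon of an N-vinyl nitrile imine, giving an azine. This shift is one of two rival steps of this nitrile imine, and this calculation does not show it to beat the other, ring closure to a 4H-pyrazole.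

How high is the saddle point for this move of H8? What does "the barrier" mean once several kinds of energy stand side by side, and from which minimum is it counted?

Before any numbers, one convention: what follows is electronic energy at ωB97M-V/def2-TZVP on geometries from B3LYP-D3(BJ)/def2-SVP in the gas phase, with each barrier counted from the reactant at its lowest located minimum, wherever nothing else is named. This step comes with a 22.6 kcal/mol barrier in electronic energy above the reactant at its lowest located minimum at ωB97M-V/def2-TZVP//B3LYP-D3(BJ)/def2-SVP in the gas phase.

Zero-point energy is the next term, and with it the step shows a 20.0 kcal/mol barrier in electronic energy with zero-point energy above the reactant at its lowest located minimum at ωB97M-V/def2-TZVP//B3LYP-D3(BJ)/def2-SVP in the gas phase. Thermal terms come next, and the calculation places a 19.0 kcal/mol barrier in enthalpy above the reactant at its lowest located minimum at ωB97M-V/def2-TZVP//B3LYP-D3(BJ)/def2-SVP in the gas phase on the step.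

The free energy of activation is the difference in free energy between the saddle point and the starting reactant, the quantity that enters the rate of a step.

Here the step has a 22.4 kcal/mol barrier in free energy (harmonic, 1 atm) above the reactant at its lowest located minimum at ωB97M-V/def2-TZVP//B3LYP-D3(BJ)/def2-SVP in the gas phase. Another treatment of the low modes leads to a 21.5 kcal/mol barrier in free energy (low modes after Grimme, 1 atm) above the reactant at its lowest located minimum at ωB97M-V/def2-TZVP//B3LYP-D3(BJ)/def2-SVP in the gas phase. The standard state is the last term, and the harmonic route arrives at a 22.4 kcal/mol barrier in free energy (harmonic, 1 M) above the reactant at its lowest located minimum at ωB97M-V/def2-TZVP//B3LYP-D3(BJ)/def2-SVP in the gas phase. The Grimme route arrives at a 21.5 kcal/mol barrier in free energy (low modes after Grimme, 1 M) above the reactant at its lowest located minimum at ωB97M-V/def2-TZVP//B3LYP-D3(BJ)/def2-SVP in the gas phase.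

Now the starting point of the count. One molecule reacts here, so there are no two partners to keep apart. The minimum at the reactant end of the path is a starting point of its own. The step has a 21.6 kcal/mol barrier in electronic energy above the minimum at the reactant end of the path at ωB97M-V/def2-TZVP//B3LYP-D3(BJ)/def2-SVP in the gas phase.

Now to where the step leads. The step has a -25.5 kcal/mol reaction energy in electronic energy between the minima at the two ends of the path at B3LYP-D3(BJ)/def2-SVP in the gas phase. It also shows a -31.4 kcal/mol reaction energy in electronic energy between the minima at the two ends of the path at ωB97M-V/def2-TZVP//B3LYP-D3(BJ)/def2-SVP in the gas phase.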